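What does anyone have to go on before a calculation? The forecaster could see the two structures, the bonds that change, the level and the medium, and it could see no number from the calculation. The step as drawn is `Clc1cccc([C:2]2=[CH:5][C@@H:8]([B:3]3OCCO3)[CH:4]=[CH:9]2)c1>>Clc1cccc([C:2]2=[CH:9][C@H:4]([B:3]3OCCO3)[CH:8]=[CH:5]2)c1`. As drawn, from left to right, this step is a [1,5]-sigmatropic shift of a boryl group around a cyclopentadiene ring. The two sides of this step are mirror images of one molecule, which a drawing without stereo marks does not show: the step is degenerate.

What can be read off the drawing? The reactant holds a five-membered carbon ring with two double bonds and one saturated carbon. A chlorophenyl group stands on C2, and C8 carries the boron atom B3, which sits in a second five-membered ring closed through two oxygen atoms. B3-C8 breaks, and B3-C4 forms in the same step. C8-C5 rises to a double bond, and C9-C2 rises to a double bond as well. C2-C5 drops to a single bond, and C4-C9 drops to a single bond. The drawing leaves open how the boron gets across: how long its two bonds are on the way, how far the ring has changed, and how high the path climbs.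

The forecaster reasoned that the empty p orbital on boron would interact with both carbons, the one it leaves and the one it joins. It expected a bridged three-centre arrangement, with boron nearly equidistant from C8 and C4. Both distances should be stretched beyond a normal boron-carbon single bond, and they should still be bonding. The forecaster thought that the oxygen lone pairs would donate into the empty orbital, and that this would weaken the bridging and push the barrier up. The forecaster reasoned that the chloroaryl group on C2 would be conjugated with an adjacent double bond on both sides of the step. It concluded that reactant and product would be close in energy, and that the transition state should be central.

What has to be known first is the scale of the bonds to boron. The path runs from B3-C8 at 1.58 Å at the reactant end of the path to B3-C4 at 1.58 Å at the product end of the path. How long are those two bonds at the top of the path? The optimised structure has B3-C4 at 1.76 Å at the transition state. The forecast of 1.95 Å for B3-C4 came out 0.19 Å too long. The bond to the other carbon is computed with B3-C8 at 1.78 Å. The forecast of 1.95 Å for B3-C8 came out 0.17 Å too long.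

Lengths alone say little about how much of each bond remains, so a second measure is needed. By bond order is meant the Wiberg bond order in the IAO basis, by charge the IAO charge, at B3LYP-D3(BJ)/def2-SVP. At the saddle point, boron shares a bond order of 0.52 for B3-C4 at the transition state and a bond order of 0.50 for B3-C8. Around the ring stand a bond order of 1.32 for C8-C5 and a bond order of 1.40 for C9-C2. Beside them stand a bond order of 1.30 for C4-C9 and a bond order of 1.39 for C2-C5.

How far along the way does that put each bond to boron? B3-C4 has covered 55% of the way to its product bond order, and B3-C8 has covered 47% of the way to its product bond order. On average the two forming and breaking bonds stand at 51% of their change in bond order, with a synchronicity of 0.92 at the transition state. Where on the path does the saddle point then lie? The blind forecast that the transition state would be central holds: the saddle point is central. How many stages does the path need? The path runs in one stage.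

Does the charge on boron change on the way up? The calculation sets B3 with a charge of 0.50 e at the reactant end of the path beside B3 with a charge of 0.50 e at the transition state. On the ring, the carbon that starts with the boron has C8 with a charge of -0.26 e at the reactant end of the path and C8 with a charge of -0.20 e at the transition state. Its neighbour carries C4 with a charge of -0.14 e at the reactant end of the path and C4 with a charge of -0.20 e at the transition state.

Two energies remain to be asked for, and they need a stated footing. The level is ωB97M-V/def2-TZVP//B3LYP-D3(BJ)/def2-SVP in the gas phase, the energies are given in electronic energy and a barrier is counted from the minimum at the reactant end of the path, unless something else is named. How far apart do the two minima lie? The computed answer is a reaction energy of 0.2 kcal/mol at ωB97M-V/def2-TZVP//B3LYP-D3(BJ)/def2-SVP in the gas phase, in electronic energy, between the minima at the two ends of the path. And how high is the path between them? Its height comes out as a barrier of 13.5 kcal/mol at ωB97M-V/def2-TZVP//B3LYP-D3(BJ)/def2-SVP in the gas phase, in electronic energy, above the minimum at the reactant end of the path. The blind forecast of 14.0 kcal/mol for the barrier in electronic energy above the minimum at the reactant end of the path at ωB97M-V/def2-TZVP//B3LYP-D3(BJ)/def2-SVP in the gas phase came out 0.5 kcal/mol too high, which counts as a hit.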